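`CN(C)C(=O)[C:6]([CH:1]=[CH2:8])=[CH2:2].FC(F)[CH:4]=[O:7]`

We begin at the board with the ring of reacting atoms at the saddle point, six of them: C2, C6, C1, C8, O7 and C4. Here is the step as drawn, from left to right: `CN(C)C(=O)[C:6]([CH:1]=[CH2:8])=[CH2:2].FC(F)[CH:4]=[O:7]>>CN(C)C(=O)[C:6]1=[CH:1][CH2:8][O:7][C@@H:4](C(F)F)[CH2:2]1`. As drawn, from left to right, this step is a hetero-Diels-Alder reaction of a diene with a heterodienophile.

Let us read the drawing atom by atom. In the diene, the dimethylamide group stands on C6, and C2 and C8 are the two methylene ends. In the aldehyde, the difluoromethyl group stands on C4. Two bonds form. C2-C4 joins one methylene end to the aldehyde carbon, and C8-O7 joins the other methylene end to the aldehyde oxygen. Around the ring, C6-C1 rises to a double bond. C2-C6 drops to a single bond, C1-C8 drops to a single bond, and C4-O7 drops to a single bond. The transition state is exo, with the difluoromethyl group as the reference group.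

We locate the saddle point and the minima on both sides at B3LYP-D3(BJ)/def2-SVP. The two further levels, M06-2X/def2-TZVP and ωB97X-D/def2-SVP, are single points on those optimised structures. So we have three levels and one saddle point to put on the board. What does each single-point level do to the barrier? How high is the barrier at each level? And what reaction energy does each level give?

What follows is electronic energy at B3LYP-D3(BJ)/def2-SVP in the gas phase, with each barrier counted from the separated molecules, wherever nothing else is named.

We write the shifts on the board ahead of the barriers, beginning with the triple-zeta level: from B3LYP-D3(BJ)/def2-SVP to M06-2X/def2-TZVP//B3LYP-D3(BJ)/def2-SVP the barrier, counted from the separated molecules, rises by 6.9 kcal/mol; both barriers are in electronic energy in the gas phase. Beside it goes the second single-point level: from B3LYP-D3(BJ)/def2-SVP to ωB97X-D/def2-SVP//B3LYP-D3(BJ)/def2-SVP the barrier, counted from the separated molecules, rises by 4.1 kcal/mol; both barriers are in electronic energy in the gas phase.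

Now we turn to the barriers themselves: the barrier in electronic energy above the separated molecules in the gas phase, always with the saddle point and the minima on both sides as optimised at B3LYP-D3(BJ)/def2-SVP, comes to 10.0 kcal/mol at B3LYP-D3(BJ)/def2-SVP, 16.9 kcal/mol at M06-2X/def2-TZVP and 14.1 kcal/mol at ωB97X-D/def2-SVP.

Next we take the whole step, from the two molecules to the ring of `CN(C)C(=O)C1=CCO[C@@H](C(F)F)C1`. The geometry's own level gives a reaction energy that comes to -37.0 kcal/mol between the separate, relaxed molecules of the two sides, in electronic energy at B3LYP-D3(BJ)/def2-SVP in the gas phase. For the triple-zeta level we write down a reaction energy that comes to -36.7 kcal/mol between the separate, relaxed molecules of the two sides, in electronic energy at M06-2X/def2-TZVP//B3LYP-D3(BJ)/def2-SVP in the gas phase. The last entry on the board is a reaction energy that comes to -42.4 kcal/mol between the separate, relaxed molecules of the two sides, in electronic energy at ωB97X-D/def2-SVP//B3LYP-D3(BJ)/def2-SVP in the gas phase.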